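Look at the drawings first. In `Br[C:5]([O:1][CH2:7][CH:4]=[CH2:9])=[CH2:3]` and `CC[C:5]([O:1][CH2:7][CH:4]=[CH2:9])=[CH2:3]` an allyl chain sits on O1, and O1 sits on C5, a vinyl carbon double-bonded to the methylene carbon C3. The one thing that differs is the group on C5: bromine in the bromo member, an ethyl group in the ethyl member. So the change sits right on a reacting atom. Over the reaction C3-C9 forms, O1-C7 breaks, C3-C5 and C4-C9 drop to single bonds, and C5-O1 and C4-C7 rise to double bonds. C5 ends up as the carbonyl carbon of `[CH2:7]=[CH:4][CH2:9][CH2:3][C:5](=[O:1])Br` or `[CH2:7]=[CH:4][CH2:9][CH2:3][C:5](=[O:1])CC`. The atoms O1, C7, C4, C9, C3 and C5 make up a chair ring of six atoms at the transition state.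

From these structures the forecaster reasoned that a group able to stabilize the carbonyl forming at C5 would lower the barrier. It reasoned that ethyl would do this well by feeding the carbonyl carbon. The forecaster thought the ketone product would be strongly stabilized. The forecaster judged bromine a poor partner for a carbonyl, and it expected the acid bromide product to be less stabilized than a ketone. Less of the energy release should be felt at the transition state of the bromo member. The forecaster expected the ethyl member to have the lower barrier and guessed a figure for the gap.

Unless something else is named, an energy here is an electronic energy at ωB97M-V/def2-TZVP on geometries from B3LYP-D3(BJ)/def2-SVP in the gas phase, and a barrier is counted from the reactant at its lowest located minimum. The blind forecast that the ethyl member would have the lower barrier does not hold: the barrier in electronic energy above the reactant at its lowest located minimum at ωB97M-V/def2-TZVP//B3LYP-D3(BJ)/def2-SVP in the gas phase for the ethyl member, 32.5 kcal/mol, is higher than that for the bromo member, 22.2 kcal/mol. On the size of the gap, the blind forecast of 1.5 kcal/mol for the gap by which the ethyl member would lie below the other, both barriers taken in electronic energy above the reactant at its lowest located minimum at ωB97M-V/def2-TZVP//B3LYP-D3(BJ)/def2-SVP in the gas phase, came out 11.8 kcal/mol too large. Across the pair, the barrier in electronic energy above the reactant at its lowest located minimum at ωB97M-V/def2-TZVP//B3LYP-D3(BJ)/def2-SVP in the gas phase of the bromo member lies 10.3 kcal/mol below that of the ethyl member. Beside that stands a second pair of barriers: the barrier in electronic energy above the reactant at its lowest located minimum at B3LYP-D3(BJ)/def2-SVP in the gas phase for the ethyl member, 27.7 kcal/mol, is higher than that for the bromo member, 16.9 kcal/mol.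

Now to the transition states themselves. C5 is bonded directly to C3, one end of the new bond. The next thing to look at is C3-C9. C3-C9 at the transition state of the ethyl member, 2.33 Å, is shorter than that bond at the transition state of the bromo member, 2.47 Å. Bond orders are Wiberg bond orders in the IAO basis, at B3LYP-D3(BJ)/def2-SVP. Read that way, the share of its change in bond order that C3-C9 has made at the transition state of the bromo member, 25%, is smaller than that at the transition state of the ethyl member, 32%. Then comes O1-C7, the bond that breaks, on the other side of C5, and here the two members are about the same in the O1-C7 distance and the share of its change in bond order that O1-C7 has made, all at the transition state. Each member's two bonds can also be set against each other. At the transition state of the bromo member, C3-C9 is less advanced than O1-C7, and at the transition state of the ethyl member, C3-C9 is less advanced than O1-C7.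

That leaves the end of the step, with the carbonyl in place at C5. Here the reaction energy in electronic energy between the separate, relaxed molecules of the two sides at ωB97M-V/def2-TZVP//B3LYP-D3(BJ)/def2-SVP in the gas phase for the bromo member, -30.3 kcal/mol, is lower than that for the ethyl member, -20.4 kcal/mol. At this level, and counted from each member's own reactant, the guess that the acid bromide would be less stabilized than the ketone does not hold.

And how does the C3-C9 distance at the transition state go with the barrier?

In this pair the lower barrier in electronic energy above the reactant at its lowest located minimum at ωB97M-V/def2-TZVP//B3LYP-D3(BJ)/def2-SVP in the gas phase goes with the longer C3-C9 distance at the transition state.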